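`O=[C:3]=[CH:1]F.Fc1cc(F)cc([CH:6]=[O:4])c1>>O=[C:3]1[C@H:1](F)[C@H:6](c2cc(F)cc(F)c2)[O:4]1`

`O=[C:3]=[CH:1]Cl.Fc1cc(F)cc([CH:6]=[O:4])c1>>O=[C:3]1[C@@H:1](Cl)[C@@H:6](c2cc(F)cc(F)c2)[O:4]1`

Each of the two reactions drawn here, read from left to right, is a [2+2] cycloaddition of a ketene with a carbonyl compound to a beta-lactone.

The single change between the two structures is the halogen on C1 of the ketene: fluorine in the fluoro member, chlorine in the chloro member. In each ketene, C1 carries that halogen and one hydrogen and is doubly bonded to C3, which is doubly bonded to a terminal oxygen. The partner is the same aldehyde in both reactions: a benzene ring with two fluorine atoms, each meta to the formyl group, whose carbon C6 carries one hydrogen and is doubly bonded to O4. In both reactions two bonds form, C1-C6 and C3-O4. C1-C3 drops to a single bond, and C6-O4 drops to a single bond. The changed halogen sits directly on C1, an atom that gains a bond, the one to C6; C3, the other ketene atom that gains a bond, lies next to C1. Each product is a beta-lactone, a ring of four atoms, three carbons and one oxygen. The ring runs C3, C1, C6, O4, and O4 closes back onto C3. C3 keeps its exocyclic oxygen as the lactone carbonyl, C1 bears the halogen and its hydrogen, and C6 bears its hydrogen and the difluorophenyl ring.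

Either member's barrier starts from the separated molecules; which barrier is the lower is said only for gaps over 1.0 kcal/mol; the geometries come from B3LYP-D3(BJ)/def2-SVP for both levels; the numbers compared are electronic energies in the gas phase. At B3LYP/def2-SVP, the fluoro member has a barrier of 13.5 kcal/mol and the chloro member one of 19.0 kcal/mol; the gap is 5.5 kcal/mol, and the lower barrier is the fluoro member's. At B3LYP-D3(BJ)/def2-SVP the barrier is 8.1 kcal/mol for the fluoro member and 13.1 kcal/mol for the chloro member; the gap is 5.0 kcal/mol, and the lower barrier is the fluoro member's. The fluoro member's barrier moves by -5.4 kcal/mol from B3LYP/def2-SVP to B3LYP-D3(BJ)/def2-SVP, the chloro member's by -5.9 kcal/mol; the gap between the two, counted as the chloro member's barrier less the fluoro member's, changes from +5.5 kcal/mol to +5.0 kcal/mol, by 0.5 kcal/mol. Over 461 counted pairs, made of 357 reactions of this class, barriers move by 5.6 kcal/mol in the median, gaps by 0.7 kcal/mol, each taken without its sign; in eight of ten pairs the gap moves by 1.4 kcal/mol at most; among the 356 pairs with a called gap at B3LYP/def2-SVP the order is the same at B3LYP-D3(BJ)/def2-SVP for 318, the other way round for 1 and too close to call for 37; the count holds this pair too. Turning to a further pair of the class, the gap at B3LYP/def2-SVP stands for the gap at B3LYP-D3(BJ)/def2-SVP, give or take 1.4 kcal/mol in eight cases of ten; a single barrier is another matter: its median move, 5.6 kcal/mol, is at least twice the gap's, 0.7 kcal/mol; the 1.4 kcal/mol comes from the spread of the gaps' moves and holds nothing of the error of either level. With 0.5 kcal/mol, the move of this pair's gap lies within the 1.4 kcal/mol that eight of ten keep; and the order stands: the lower barrier is the fluoro member's at B3LYP/def2-SVP and at B3LYP-D3(BJ)/def2-SVP.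

How often such an estimate holds was counted on some computed cases of the class; for further cases it may hold less often.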